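`C=[CH:8]/[O+:2]=[C:10](/C)[NH:1][O-:6]>>C=[CH:8][O:6][NH:1][C:10](C)=[O:2]` is the first reaction, and `C[CH:5](ON)[C-:7]=[NH2+:11]>>C/[C:5](ON)=[CH:7]\[NH2:11]` is the second. Do the barriers of two such reactions keep their order and their distance on the way from electronic energy to free energy?

The first reaction starts from `C=[CH:8]/[O+:2]=[C:10](/C)[NH:1][O-:6]`. In this molecule the oxygen O2 bears a formal positive charge and holds two carbon atoms. It is singly bonded to C8, the inner carbon of a vinyl group, and doubly bonded to C10. C10 carries a methyl group and the nitrogen N1. N1 carries one hydrogen and the oxygen O6, which has a formal negative charge and N1 for its sole neighbour. The chain C8, O2, C10, N1, O6 counts five atoms, and its two ends, C8 and O6, are not bonded in the reactant. Two bonds change as drawn. C8-O6 forms, and C8-O2 breaks. The vinyl group passes whole from one oxygen to the other, and at the transition state the reacting atoms form a ring of five atoms. The product is `C=[CH:8][O:6][NH:1][C:10](C)=[O:2]`. Here O6 links the vinyl group to N1, O2 is the oxygen of a carbonyl group on C10, and neither oxygen bears a formal charge. What is new at the end is a vinyl ether oxygen attached to the nitrogen of an amide. What is gone is the charged oxygen with its two carbon neighbours.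

The second reaction starts from `C[CH:5](ON)[C-:7]=[NH2+:11]`. C5 is a saturated carbon with four different neighbours: a methyl group, the oxygen of an aminooxy group, the hydrogen H5 and the carbon C7. C7 bears a formal negative charge, carries no hydrogen, and is doubly bonded to N11, a nitrogen with two hydrogens and a formal positive charge. H5 passes from C5 to the neighbouring C7. C7-H5 forms, and C5-H5 breaks. C5-C7 rises to a double bond, and N11-C7 drops to a single bond. Three of the four named atoms, C5, C7 and H5, form a ring at the transition state, and N11 stands outside that ring. The product is `C/[C:5](ON)=[CH:7]\[NH2:11]`. It is an alkene in which C5 keeps its methyl and aminooxy groups, while C7 carries the former H5 and the now uncharged amino group of N11.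

Read side by side, the drawings show several common traits. Each reaction is a rearrangement within one molecule. Each reactant is drawn with one positive and one negative formal charge, and each product with none. Each molecule holds a nitrogen-oxygen single bond that is drawn on both sides of the arrow. In each, one bond forms and one bond breaks at the atom that migrates. The drawings also show where the two part. In the first reaction a vinyl carbon migrates between two oxygen atoms across a ring of five atoms, and a carbonyl group stands at the end. In the second reaction a hydrogen migrates between two adjacent carbon atoms across a ring of three atoms, and a carbon-carbon double bond stands at the end. On the count of molecules and the part of hydrogen, one or more of the bonds that form or break in the second reaction end at a hydrogen atom, in the first reaction none does; both start from one molecule and end as one.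

How high is each barrier, and in which kind of energy? Each barrier is counted from the minimum at the reactant end of the path; all stand at ωB97M-V/def2-TZVP on geometries from B3LYP-D3(BJ)/def2-SVP in the gas phase. Zero-point and thermal terms come from the frequencies at B3LYP-D3(BJ)/def2-SVP, at 298.15 K. The first reaction's barrier in kcal/mol: electronic energy 23.9; with zero-point energy 22.3; enthalpy 22.0; free energy (harmonic, 1 atm) 23.0; free energy (low modes after Grimme, 1 M) 22.8. For the second reaction, in kcal/mol: 28.5 in electronic energy, 25.3 with zero-point energy, 25.4 as an enthalpy, 25.5 as a free energy (harmonic, 1 atm), 25.3 as a free energy (low modes after Grimme, 1 M).

What does the zero-point energy do to each barrier? In the calculation, adding zero-point energy moves the second reaction's barrier by -3.2 kcal/mol and the first reaction's by -1.6 kcal/mol: the second reaction's step is the lower by 1.6 kcal/mol. What does the step from enthalpy to free energy add? Here going from enthalpy to free energy (harmonic, 1 atm) moves the first reaction's barrier by +1.0 kcal/mol and the second's by +0.1 kcal/mol: about the same step in both. What does the change of standard state do? From 1 atm to 1 M neither free-energy barrier moves: in each reaction one species becomes one saddle point. Where does each zero-point step stand among other computed reactions of its own kind? For the vinyl migration, -1.6 kcal/mol is the first reaction's zero-point step; the 4,051 computed reactions from one molecule with no hydrogen among the atoms whose bonds form or break have a median of -1.8 kcal/mol, with the first tenth at -3.3 kcal/mol and the last at -0.8 kcal/mol: it lies between the two tenths. Among the 2,900 computed reactions from one molecule with a hydrogen among the atoms whose bonds form or break the zero-point step has a median of -3.7 kcal/mol and its first and last tenth at -5.5 kcal/mol and -2.6 kcal/mol: the second reaction's, -3.2 kcal/mol, lies between these two tenths. The opening question on order and distance can now be taken up: the second reaction's barrier is the higher in both: by 4.6 kcal/mol in electronic energy and by 2.5 kcal/mol in free energy (low modes after Grimme, 1 M), a gap narrower by 2.1 kcal/mol. Among computed pairs, as in 81 of 100 pairs of this kind, the reaction with a hydrogen among the atoms whose bonds form or break has the lower zero-point step.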